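Student: What does this step do to its two molecules, and what margin do I keep on its barrier for a further step of the same class?

Tutor: Start with the drawing, and with the groups on and beside the reacting atoms: `N[CH2:8][CH:9]=O.C=[CH:3][NH2:6]>>C=[CH:3][CH2:8]N.O=[CH:9][NH2:6]`. What changes in this step is this: a carbon-carbon bond forms, a carbon-nitrogen bond forms, a carbon-carbon bond breaks and a carbon-nitrogen bond breaks; the class of this step holds steps that start from two molecules, taken from a public data set and computed anew, that share one pattern of such changes with it. In the steps of one class the same bonds change and the same ones share an atom; the members have at most 10 non-hydrogen atoms.

Take the two molecules in turn. On the left stands aminoacetaldehyde, `N[CH2:8][CH:9]=O`. Its C9 is an aldehyde carbon: it carries a double bond to oxygen and one hydrogen, and it is joined to C8. C8 is a methylene carbon, and it bears an amino group, one atom away from the carbonyl carbon. Beside it stands vinylamine, `C=[CH:3][NH2:6]`. C3 is the inner alkene carbon: it has a double bond to a terminal methylene, one hydrogen and a single bond to N6. N6 is the nitrogen of an amino group with two hydrogens on it.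

Four atoms take part, C8 and C9 from the aldehyde and C3 and N6 from the amine. On the aldehyde side C8-C9 breaks, and on the amine side N6-C3 breaks. C8-C3 forms and C9-N6 forms in the same step. At the saddle point the reacting atoms C8, C3, N6 and C9 form a ring of four atoms.

The products are allylamine, `C=[CH:3][CH2:8]N`, in which C3 now bears C8 in place of N6, and formamide, `O=[CH:9][NH2:6]`, in which C9 now bears N6 in place of C8.

The two barriers are taken from the separated molecules; one level serves throughout, B3LYP-D3(BJ)/def2-SVP, for geometries and harmonic frequencies too; free energies are for ideal gases at 1 atm each, 298.15 K; in this class two molecules meet at the saddle point. A free energy of activation holds more than the electronic barrier: the changes in zero-point energy and thermal enthalpy, and the entropy change times minus the temperature. This step has an electronic barrier of 76.3 kcal/mol; in free energy it stands at 89.2 kcal/mol: a correction of +12.9 kcal/mol. At the saddle point the two partners travel and tumble as one body; the free motion that is lost shows in the entropy term, +13.3 kcal/mol by itself. The class is counted over 34 steps: their median correction is +13.6 kcal/mol, and four in five of them fall between +12.4 kcal/mol and +15.6 kcal/mol; the step told here lies inside that range. Adding 13.6 kcal/mol to the electronic barrier of each of these steps gave the one in free energy to within 2.0 kcal/mol in at least four cases in five: the margin to keep. On this step the rule predicts 89.9 kcal/mol, the calculation finds 89.2 kcal/mol, 0.7 kcal/mol away, inside the margin.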